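A forecaster working blind sees the drawn structures and the bonds that change, and it sees no number of the calculation. The reaction as drawn is `c1c(/C=C\c2ccc(cc2)C(=O)[O-])cc2no[n+](c2c1)[O-:3].[CH3:2][Br:7]>>c1c(C(=O)[O-])ccc(c1)/C=C\c1ccc2[n+](onc2c1)[O:3][CH3:2].[Br-:7]`. In the substrate, O3 bears a formal negative charge and stands on a positively charged nitrogen of a five-membered ring fused to a benzene ring. A cis alkene joins this ring system to a second benzene ring, which carries a carboxylate group. In the bromomethane, the methyl carbon C2 is bonded to Br7. The O3-C2 bond forms and the C2-Br7 bond breaks, which leaves a methyl group on O3 and a bromide ion.

The change drawn is an SN2 attack on an alkyl halide by an anion.

The forecaster pictured O3 attacking C2 from the back and bromide leaving along a nearly straight line. It judged O3 a poor nucleophile. The forecaster reasoned that the negative charge on O3 would be spread into the electron-poor fused ring. It also argued that methylation would place a formal positive charge on this ring system and give a high-energy cation. A separated bromide ion was thought to add a further cost. The remote carboxylate was thought to change this somewhat. The forecaster reasoned that its full negative charge would raise the electron energy of the whole substrate. Its field should also favour moving negative charge outward onto the departing bromide. The forecaster concluded that this electrostatic help would lower the barrier to the figure it named. For the transition state, it reasoned that a weak nucleophile and an ionic leaving group would demand a strongly stretched C2-Br7 bond. The forming O3-C2 bond was thought to remain long, beyond a normal carbon-oxygen single bond.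

Both geometries and energies come from the neural network potential OrbMol v2. For the energies, barriers count from the complex of both partners, as gas-phase electronic energy, if nothing else is said. The calculation arrives at a 37.5 kcal/mol barrier. The blind guess of 27.0 kcal/mol for the barrier lies 10.5 kcal/mol under the calculated value. The path was followed from one starting conformer.

Next come the two changing bonds. GFN2-xTB yielded charges and Wiberg bond orders. The saddle point has an O3-C2 bond order of 0.62 in the transition state and a C2-Br7 bond order of 0.25. For the breaking bond, the optimised structures give C2-Br7 at 1.95 Å in the path's first minimum and C2-Br7 at 2.65 Å at the transition state. The forecast of 2.42 Å for C2-Br7 is 0.23 Å shorter than the calculated value. The forming bond has O3-C2 at 1.47 Å at the product end and O3-C2 at 1.73 Å in the transition structure. The forecast of 1.93 Å for O3-C2 is 0.20 Å longer than the calculated value. The potential mimics ωB97M-V with def2-TZVPD.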